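`COC=[C:7]=[O:5].C[C:9](F)=[C:3]=O`

Bonds C9-C7 and C3-O5 have to be made in `COC=[C:7]=[O:5].C[C:9](F)=[C:3]=O>>CO/C=[C:7]1/[O:5][C:3](=O)[C@@:9]1(C)F`. The step drawn here, read from left to right, is a [2+2] cycloaddition of two ketenes to a 4-alkylidene beta-lactone (the diketene type). The partner carrying C7 and O5 is methoxyketene, `COC=[C:7]=[O:5]`: C7 is its central ketene carbon, O5 is the oxygen double-bonded to C7, and the methoxy group sits on the other ketene carbon, which bears no label. The second partner is methylfluoroketene, `C[C:9](F)=[C:3]=O`, with C3 as its central ketene carbon and C9 as its outer ketene carbon. The methyl group and the fluorine sit on C9. The new bond C9-C7 joins the outer ketene carbon of methylfluoroketene to the central ketene carbon of methoxyketene. The new bond C3-O5 joins the central ketene carbon of methylfluoroketene to the oxygen of methoxyketene. C9-C3 drops to a single bond. C7-O5 drops to a single bond. The right-hand side is one molecule, `CO/C=[C:7]1/[O:5][C:3](=O)[C@@:9]1(C)F`, and it contains a four-membered ring. The carbon with the methoxy group hangs off that ring by its double bond to C7. C9 is a stereocentre in the drawing, which gives it one definite configuration and gives the outer double bond one definite geometry. The two reaction energies told here are taken between the separate, relaxed molecules of the two sides, as the product side's energy less the reactant side's; in this class two molecules become one; geometries, harmonic frequencies and energies are all computed at B3LYP-D3(BJ)/def2-SVP in the gas phase; each species counts as an ideal gas at 1 atm, 298.15 K. The correction of this step is +17.4 kcal/mol: its reaction energy is -49.5 kcal/mol in electronic energy and -32.1 kcal/mol in free energy. +14.3 kcal/mol is the entropy term by itself: two freely moving molecules have become one, which trades translation and rotation for vibration; the remaining +3.1 kcal/mol of the correction comes from zero-point energy and thermal enthalpy. Over all 22,021 computed steps in which two molecules become one, whatever their class, none larger than 28 non-hydrogen atoms, the correction has a median of +18.1 kcal/mol, and four in five lie between +16.1 kcal/mol and +19.7 kcal/mol; a step of an unknown class can go by this: add 18.1 kcal/mol to its electronic reaction energy, give or take 2.0 kcal/mol. The margin is too narrow for some kinds of joining, though, whose correction is only about 15 kcal/mol. In this class by itself 134 steps are counted: a median correction of +17.4 kcal/mol, with four in five from +16.9 kcal/mol to +18.1 kcal/mol; this step's own correction lies inside that range. The reaction energy in free energy of a further step of this class is estimated by its electronic reaction energy plus 17.4 kcal/mol, the margin being 0.7 kcal/mol (how far that range reaches from its median); it is the correction's spread that the margin measures: how accurate the reaction energy is at this level is another matter. For this step the count of molecules alone leads to -31.4 kcal/mol, the calculation to -32.1 kcal/mol: a gap of 0.7 kcal/mol, inside the count's margin of 2.0 kcal/mol. The class's rule on this step: -49.5 kcal/mol plus 17.4 kcal/mol gives -32.1 kcal/mol, which is the computed value to the tenth; the nearer estimate is the class's.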